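`C[c:4]1c(=O)o[cH:3][cH:1][cH:6]1.CS[C:5]#[CH:2]`

Which bonds have to be made and which broken among C1 to C6 is read from the two sides of `C[c:4]1c(=O)o[cH:3][cH:1][cH:6]1.CS[C:5]#[CH:2]>>CS[C:5]1=[CH:2][C@@:4]2(C)C(=O)O[C@@H:3]1[CH:1]=[CH:6]2`. The step drawn here, read from left to right, is a Diels-Alder reaction of a 2-pyrone with an alkyne. On the left stands a pyrone, a six-membered ring of five carbons and one oxygen that carries a carbonyl group and a methyl group. Beside it stands a terminal alkyne with a methylsulfanyl group. C4 bears that methyl group and is bonded to the carbonyl carbon; C3 bears a hydrogen and is bonded to the ring oxygen. In the alkyne, C5 bears the sulfur atom and C2 bears a hydrogen. On the product side, C4-C2 and C3-C5 are new bonds. No pair of atoms bonded in the reactants is parted. C4-C6 and C1-C3 each drop to a single bond, C6-C1 rises to a double bond, and the triple bond C2-C5 drops to a double bond. The product is a bridged bicyclic lactone: C4 and C3 are the bridgeheads, spanned by three bridges of two atoms each, namely C2 and C5, C6 and C1, and the carbonyl carbon with the ring oxygen. One set of geometries, optimised at B3LYP-D3(BJ)/def2-SVP, serves both levels; by reaction energy is meant the difference between the separate, relaxed molecules of the two sides; electronic energies in the gas phase are used throughout. For this step the calculation gives a reaction energy of -38.1 kcal/mol at B3LYP-D3(BJ)/def2-SVP and of -40.3 kcal/mol at ωB97M-V/def2-TZVP; the shift is -2.2 kcal/mol. Within the class, over 389 counted steps, shifts run from -3.2 kcal/mol to -1.2 kcal/mol in eight cases of ten, with a median of -2.1 kcal/mol; this step, one of those counted, lies inside that span. As to a further step of the class, the reaction energy at ωB97M-V/def2-TZVP is estimated as the one at B3LYP-D3(BJ)/def2-SVP less 2.1 kcal/mol, give or take 1.1 kcal/mol (how far that span reaches from its median); such a margin covers the move from one level to the other and says nothing of the error left at the second. Applied to this step, the rule turns -38.1 kcal/mol into -40.2 kcal/mol (less 2.1 kcal/mol), against -40.3 kcal/mol at ωB97M-V/def2-TZVP; the two values lie 0.1 kcal/mol apart, inside the margin.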